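`CC(C)(C)/[CH:1]=[N+:4](/C)[O-:6].C1[CH:5]=[CH:3]1`

A tert-butyl group in place of a methyl group on C1 of the nitrone is the single change between the two reactions: what does it do to the barrier and to the transition state of the addition to cyclopropene?

The tert-butyl member is `CC(C)(C)/[CH:1]=[N+:4](/C)[O-:6].C1[CH:5]=[CH:3]1>>CC(C)(C)[C@@H:1]1[N:4](C)[O:6][C@@H:3]2C[C@H:5]12`, and the methyl member is `C/[CH:1]=[N+:4](/C)[O-:6].C1[CH:5]=[CH:3]1>>C[C@H:1]1[N:4](C)[O:6][C@H:3]2C[C@@H:5]12`. The partner `[CH:3]1=[CH:5]C1` is the same in both. The new bonds are C1-C5 and O6-C3, while C1-N4 and C5-C3 each drop to a single bond. The varied group therefore stands directly on an atom that gains a bond, and O6 lies at the other end of the nitrone. The reacting atoms C1, N4, O6, C3 and C5 form a ring of five atoms at the transition state, exo in both members.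

Four questions are open. How high is the barrier in each member? How long is C1-C5, the bond at the carbon that carries the group? What happens at O6-C3, at the other end? Where does each reaction end?

For the energies, unless something else is named, an energy here is an electronic energy at ωB97M-V/def2-TZVP on geometries from B3LYP-D3(BJ)/def2-SVP in the gas phase, and a barrier is counted from the separated molecules. In the calculation, going from the methyl member to the tert-butyl member raises the barrier in electronic energy above the separated molecules at ωB97M-V/def2-TZVP//B3LYP-D3(BJ)/def2-SVP in the gas phase by 4.7 kcal/mol, from 9.5 kcal/mol to 14.2 kcal/mol.

Now to the transition state of each member, beginning at the carbon that carries the group. For the new bond there, C1-C5 at the transition state of the methyl member, 2.33 Å, is shorter than that bond at the transition state of the tert-butyl member, 2.37 Å. The next bond to ask about is O6-C3. The optimised structure of the tert-butyl member has lengths of 2.37 Å for C1-C5 and 2.20 Å for O6-C3 at the transition state of the tert-butyl member, and that of the methyl member has lengths of 2.33 Å for C1-C5 and 2.20 Å for O6-C3 at the transition state of the methyl member.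

How far have the two new bonds come? For this question, bond orders are Wiberg bond orders in the IAO basis, at B3LYP-D3(BJ)/def2-SVP. Comparing the two structures, the two members are about the same in the O6-C3 distance, the share of its change in bond order that C1-C5 has made and the share of its change in bond order that O6-C3 has made, all at the transition state. Within each member, the two new bonds can also be set against each other: at the transition state of the tert-butyl member, C1-C5 and O6-C3 are about equally far along, and C1-C5 and O6-C3 are about equally far along at the transition state of the methyl member. As for its place on the path, the transition state is early in both members.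

The tert-butyl member closes to `CN1O[C@@H]2C[C@@H]2[C@@H]1C(C)(C)C`, and the methyl member closes to `C[C@@H]1[C@@H]2C[C@@H]2ON1C`. For these two products, the reaction energy in electronic energy between the separate, relaxed molecules of the two sides at ωB97M-V/def2-TZVP//B3LYP-D3(BJ)/def2-SVP in the gas phase for the tert-butyl member, -54.9 kcal/mol, is higher than that for the methyl member, -56.6 kcal/mol.

The barrier returns at the end, now in the energies of the geometry optimisation itself: the barrier in electronic energy above the separated molecules at B3LYP-D3(BJ)/def2-SVP in the gas phase for the methyl member, 4.3 kcal/mol, is lower than that for the tert-butyl member, 9.4 kcal/mol.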